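Given the step `c1coc([C:6](c2ncco2)=[CH:7][CH2:9][N:1]=[N+:8]=[N-:4])n1>>c1coc([C:6](c2ncco2)([N:4]=[N+:8]=[N-:1])[CH:7]=[CH2:9])n1`, what has to happen at N4-C6, the bond to be made, and at N1-C9, the bond to be broken?

As drawn, from left to right, this step is a [3,3]-sigmatropic shift of an allylic azide (Winstein rearrangement).

The reactant and the product are isomers. On the left stands a three-carbon chain, C6, C7 and C9, with a double bond between C6 and C7. C9 is a methylene carbon, and it bears the azide group through N1. In that group N1 is joined to the middle nitrogen N8, which carries a positive formal charge, and N8 is joined to the outer nitrogen N4, which carries a negative formal charge. C6 carries two oxazole rings, and C7 carries one hydrogen. Each of these rings is five-membered, with three carbons, one nitrogen and one oxygen. Each ring is attached through the carbon that lies between its oxygen and its nitrogen.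

On the right, the new bond N4-C6 ties the former outer nitrogen to the carbon that bears the two oxazole rings. The bond N1-C9 is gone, and C9 is now a terminal methylene carbon. C9-C7 rises to a double bond and C7-C6 drops to a single bond, and C7 and C9 now form a vinyl group on C6. C6 in the product is bound to N4, to C7 and to one carbon of each oxazole ring. In the azide group of the product, N4 is the nitrogen bound to carbon, and N1 is the outer nitrogen, with the negative formal charge.

The two levels differ in how the energy is computed, not in the structures: the geometries are those of B3LYP-D3(BJ)/def2-SVP; electronic energies in the gas phase are used throughout; each reaction energy is taken between the reactant and the product, each at its lowest located minimum.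

At M06-2X/def2-TZVP this step's reaction energy is 8.5 kcal/mol; at ωB97M-V/def2-TZVP it is 6.8 kcal/mol: the reaction energy shifts by -1.7 kcal/mol.

Among the 108 steps counted for this class, the median shift is -0.7 kcal/mol, with eight of ten between -1.0 kcal/mol and -0.1 kcal/mol; this step, one of those counted, lies under that span.

For a further step of this class, take 0.7 kcal/mol off the value at M06-2X/def2-TZVP, and the result estimates that step's reaction energy at ωB97M-V/def2-TZVP, usually to within 0.6 kcal/mol, that span's farthest reach from its median; that margin is on the change of level alone.

Worked on this step, 8.5 kcal/mol less 0.7 kcal/mol makes 7.8 kcal/mol; at ωB97M-V/def2-TZVP the calculation gives 6.8 kcal/mol; the two values lie 1.0 kcal/mol apart, outside the margin.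

How often such an estimate holds was counted on some computed cases of the class; for further cases it may hold less often.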